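What can be read off the structures before any energy is known? Here is what is drawn: `C[CH:3]=[N+:1]=[N-:4].CC(=O)[C:8](C)=[CH2:2]>>CC(=O)[C@@:8]1(C)[N:4]=[N:1][C@@H:3](C)[CH2:2]1`. The diazo carbon C3 carries one methyl group and one hydrogen, and it is bonded to the central nitrogen N1, which is bonded to the terminal nitrogen N4. On the other partner, C2 is a bare methylene end, and its neighbour C8 carries a methyl group and an acetyl group. As drawn, from left to right, this step is a 1,3-dipolar cycloaddition of a diazo compound to an alkene.

Which bonds have to change? C3-C2 and N4-C8 are the new bonds, C3-N1 drops to a single bond, and C2-C8 drops to a single bond. The product is a five-membered ring of C3, N1, N4, C8 and C2.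

How high a barrier should that cost? The forecaster reasoned that the methyl group on C3 would make the dipole a stronger nucleophile. It reasoned that the acetyl group would lower the empty orbital of the alkene. The methyl group on C8 was thought to work against this because it forces a quaternary centre. From these the forecaster inferred a figure for the barrier.

And how much energy should the step release? The forecaster reasoned that two new sigma bonds would replace one carbon-carbon pi bond and one of the cumulated nitrogen bonds. It expected the lost conjugation with the carbonyl and the quaternary carbon to trim the release somewhat.

Before a figure can mean anything, its terms must be named: unless something else is named, an energy here is an electronic energy at ωB97M-V/def2-TZVP on geometries from B3LYP-D3(BJ)/def2-SVP in the gas phase and a barrier is counted from the separated molecules.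

So how high is the saddle point? The calculation gives a barrier of 7.6 kcal/mol at ωB97M-V/def2-TZVP//B3LYP-D3(BJ)/def2-SVP in the gas phase, in electronic energy, above the separated molecules. The blind forecast of 11.0 kcal/mol for the barrier in electronic energy above the separated molecules at ωB97M-V/def2-TZVP//B3LYP-D3(BJ)/def2-SVP in the gas phase came out 3.4 kcal/mol too high.

A sceptic asks next what that figure owes to the method. What happens to it at other levels? On the geometries optimised at B3LYP-D3(BJ)/def2-SVP, the saddle point's and those of the minima on both sides, the barrier in electronic energy above the separated molecules in the gas phase comes to 3.4 kcal/mol at B3LYP-D3(BJ)/def2-SVP, 8.7 kcal/mol at M06-2X/def2-TZVP, 7.2 kcal/mol at ωB97X-D/6-311+G(d,p), 9.3 kcal/mol at ωB97X-D/def2-TZVP and 7.6 kcal/mol at ωB97M-V/def2-TZVP.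

How far does each one stand from the level that made the geometries? Set against B3LYP-D3(BJ)/def2-SVP, M06-2X/def2-TZVP//B3LYP-D3(BJ)/def2-SVP raises the barrier, counted from the separated molecules, by 5.3 kcal/mol; both barriers are in electronic energy in the gas phase. Likewise, set against B3LYP-D3(BJ)/def2-SVP, ωB97X-D/6-311+G(d,p)//B3LYP-D3(BJ)/def2-SVP raises the barrier, counted from the separated molecules, by 3.8 kcal/mol; both barriers are in electronic energy in the gas phase. In the same way, set against B3LYP-D3(BJ)/def2-SVP, ωB97X-D/def2-TZVP//B3LYP-D3(BJ)/def2-SVP raises the barrier, counted from the separated molecules, by 5.9 kcal/mol; both barriers are in electronic energy in the gas phase.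

Where does the step lead? The path has a reaction energy of -36.2 kcal/mol at ωB97M-V/def2-TZVP//B3LYP-D3(BJ)/def2-SVP in the gas phase, in electronic energy, between the minima at the two ends of the path. The same path shows a reaction energy of -28.0 kcal/mol at B3LYP-D3(BJ)/def2-SVP in the gas phase, in electronic energy, between the minima at the two ends of the path. The calculation also yields a reaction energy of -40.4 kcal/mol at ωB97M-V/def2-TZVP//B3LYP-D3(BJ)/def2-SVP in the gas phase, in electronic energy, between the separate, relaxed molecules of the two sides. The blind forecast of -37.0 kcal/mol for the reaction energy in electronic energy between the separate, relaxed molecules of the two sides at ωB97M-V/def2-TZVP//B3LYP-D3(BJ)/def2-SVP in the gas phase came out 3.4 kcal/mol too high.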